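My drawing is this: `CC(=O)N1[C@H](C)CN(c2nc3[c:5]([c:7](-[c:8]4[cH:2]ccc[c:4]4[CH3:6])[n:9]2)[C:3](=O)N(Cc2cc(C(F)(F)F)cc(C(F)(F)F)c2)C[C@H](C)CO3)C[C@@H]1C`. I start at the far end, on the two trifluoromethyl groups of the benzyl ring. I step through the benzyl carbon to a lactam nitrogen. That nitrogen bonds to the carbonyl carbon C3. C3 bonds to C5, a carbon of the pyrimidine ring. C5 bonds to C7. I pause here. The acetyl piperazine hangs on the opposite side of the pyrimidine, and I leave it there. From C7 one bond leaves the pyrimidine for C8, in a benzene ring. C7-C8 is my moving bond. What happens here is a turn about the bond between two aromatic rings, by way of the flat form. Of the four atoms beside the axis, N9 is bare, C5 belongs to a fused ring, C2 bears a hydrogen and C4 bears a methyl group. In the flat form C5 lines up with C2, and N9 with C4. Both energies and geometries come from the neural network potential OrbMol v2. The forecast came first, from the drawing alone.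

The forecaster took the flat form named here as the kinder one, since it paired large with small and let a methyl hydrogen sit beside the lone pair of the bare nitrogen at modest cost. The forecaster placed the main strain between H2 and C3 with its carbonyl oxygen. In the forecaster's view the lactam ring held the amide well out of the pyrimidine plane, so that C3 presented a bulky, tilted group to H2, though the ring could flex a little to yield. The forecaster also allowed the bond angles at C7 and C8 to splay outward and the rings to buckle slightly, and counted on regained conjugation between the rings to offset part of the cost. The forecaster then ranked the barrier with those of biaryls carrying ortho groups on opposite sides, one partner being a nitrogen. For the start, the forecaster pictured the rings strongly twisted by the methyl and lactam crowding.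

Now the calculation. The potential approximates ωB97M-V/def2-TZVPD. How far do the rings turn along the path? In the starting form the twist of one ring against the other is about 70°, at the top of the barrier 4°, in the final form about 85°. The guess for the twist at the start, 62°, lay about 8° too narrow. I look at the axis next. In the starting form C7-C8 is 1.49 Å, at the top of the barrier 1.51 Å, in the final form 1.49 Å. The angle N9-C7-C8 runs from 116° in the starting form to 115° at the top of the barrier and to 116° in the final form. The dihedral angle C5-C7-C8-C4 measures 174° at the top of the barrier. Now I read both edges. On the edge where C5 faces C2, the closest contact at the top of the barrier is C3···H2 at 2.08 Å. On the edge where N9 faces C4, the closest contact at the top of the barrier is N9···H6 at 2.48 Å. What does the passage cost? Barriers start from the first minimum, in gas-phase electronic energy. The path runs through a saddle point 13.5 kcal/mol above the start. The barrier is that of one starting conformer. The guess for the barrier, 10.0 kcal/mol, turned out 3.5 kcal/mol too low. The end lies at 0.9 kcal/mol against the start, which counts as level. A second flat form, C5 beside C4, was left out.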